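`CC[N+:6](=[CH2:4])[O-:1].FC[C:7]#[CH:9]>>CC[N:6]1[CH2:4][CH:9]=[C:7](CF)[O:1]1`

`CC[N+:6](=[CH2:4])[O-:1].c1coc(C[C:7]#[CH:9])n1>>CC[N:6]1[CH2:4][CH:9]=[C:7](Cc2ncco2)[O:1]1`

Read from left to right, both reactions drawn here are of one class: each is a 1,3-dipolar cycloaddition of a nitrone to an alkyne.

One group separates the two reactions: the fluoro member carries a fluorine atom where the oxazol-2-yl member carries an oxazol-2-yl ring, joined through the ring carbon between its oxygen and nitrogen. That group stands on the methylene carbon of a terminal alkyne. This methylene is bonded to C7, which places the group one atom away from a reacting atom, and the group itself forms no new bond. The other alkyne carbon, C9, bears a hydrogen. The partner in both members is one nitrone: an ethyl group on the positively charged N6, a methylene carbon C4 double-bonded to N6, and a negatively charged O1 on N6. Two bonds form: C4-C9 and O1-C7. C4-N6 drops to a single bond, and C9-C7, triple in the alkyne, is double in the product. No connection between atoms is lost. The products are neutral five-membered rings of O1, N6, C4, C9 and C7, with the ethyl group on N6 and the C9-C7 double bond inside the ring. C7 bears the methylene outside the ring, which holds the fluorine atom in the fluoro member's product and the oxazol-2-yl ring in the oxazol-2-yl member's product.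

Gaps of 1.0 kcal/mol or less are left uncalled; a barrier means, for both members, the height above the separated molecules; each structure is the one optimised at B3LYP-D3(BJ)/def2-SVP, whatever the level of its energy; the kind of energy and the medium stay the same throughout: electronic energy, in the gas phase. At B3LYP-D3(BJ)/def2-SVP one finds a barrier of 5.3 kcal/mol for the fluoro member and of 5.3 kcal/mol for the oxazol-2-yl member, alike to the tenth and so too close to call. For the fluoro member the barrier at ωB97M-V/def2-TZVP is 10.0 kcal/mol, for the oxazol-2-yl member it is 11.5 kcal/mol; between the two lies a gap of 1.5 kcal/mol, the fluoro member being the lower. From B3LYP-D3(BJ)/def2-SVP to ωB97M-V/def2-TZVP the fluoro member's barrier moves by +4.7 kcal/mol and the oxazol-2-yl member's by +6.2 kcal/mol; taken as the oxazol-2-yl member's barrier less the fluoro member's, the gap is 0.0 kcal/mol at B3LYP-D3(BJ)/def2-SVP and +1.5 kcal/mol at ωB97M-V/def2-TZVP, a move of 1.5 kcal/mol. With 258 pairs of 264 reactions of this class counted, a barrier's move has a median size of 4.9 kcal/mol, a gap's move one of 0.5 kcal/mol, and eight of ten gaps move by no more than 1.0 kcal/mol; of the 180 pairs whose gap is called at B3LYP-D3(BJ)/def2-SVP, the order at ωB97M-V/def2-TZVP is the same in 148, the reverse in 1 and too close to call in 31; this pair is one of those counted. As for a further pair of this class, the gap at B3LYP-D3(BJ)/def2-SVP carries over to ωB97M-V/def2-TZVP as it is, within 1.0 kcal/mol in eight cases of ten; the barriers themselves move at least twice as far: 4.9 kcal/mol in the median against 0.5 kcal/mol; how true either level is lies outside these numbers. Here the gap moves by 1.5 kcal/mol, which is beyond the allowance of 1.0 kcal/mol; the order of the two is too close to call at B3LYP-D3(BJ)/def2-SVP and called at ωB97M-V/def2-TZVP, with the fluoro member the lower.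

How often such an estimate holds was counted on some computed cases of the class; for further cases it may hold less often.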